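I start with what the forecaster had. It could see the two structures and the bonds that change. It could see no energy, no length and no charge. I take up the same view now. The step as drawn is `CC[C:9]#[C:7][CH2:4][O:6][S:8]c1ccccc1>>CC[C:9](=[C:7]=[CH2:4])[S@:8](c1ccccc1)=[O:6]`. As drawn, from left to right, this step is a [2,3]-sigmatropic rearrangement of a propargylic sulfenate to an allenyl sulfoxide.

I read the structures first. In the reactant, O6 stands between C4 and S8. S8 carries the phenyl ring. C9 carries the ethyl group, and C9 is joined to C7 by the triple bond. C7 is joined to the methylene carbon C4. In the product, S8 is bonded to C9, still holds O6 and keeps its phenyl ring. C7 is the central carbon of the allene. So C9-S8 forms and C4-O6 breaks. C7-C4 rises to a double bond. O6-S8 rises to a double bond. C9-C7 is triple on the left and double on the right. Five atoms take part: C4, O6, S8, C9 and C7.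

Now the forecaster's reasoning. The forecaster reasoned that the rigid alkyne and the short tether would reach the cyclic array easily. It thought that the phenyl ring would keep sulfur soft and polarizable. It thought that the ethyl group would act as a mild donor at C9. The forecaster guessed a figure for the barrier from these points. The forecaster thought that charge terms would point to a clearly stretched carbon-oxygen bond. It reasoned that the new carbon-sulfur bond would stay long because that bond would be long even in its finished form. The forecaster concluded that the transition state would be central with bond-making and bond-breaking both partly developed.

I commit to that and turn to the height of the climb. Unless something else is named, barriers are counted from the reactant at its lowest located minimum and given in electronic energy, in the gas phase, at ωB97M-V/def2-TZVP//B3LYP-D3(BJ)/def2-SVP. In the calculation, one set of structures, the saddle point and the minima on both sides as optimised at B3LYP-D3(BJ)/def2-SVP, gives a barrier in electronic energy above the reactant at its lowest located minimum in the gas phase of 22.8 kcal/mol at B3LYP-D3(BJ)/def2-SVP, 21.2 kcal/mol at B3LYP-D3(BJ)/6-31G(d), 30.0 kcal/mol at M06-2X/6-311+G(d,p), 26.8 kcal/mol at M06-2X/def2-TZVP and 24.5 kcal/mol at ωB97M-V/def2-TZVP. The blind forecast of 19.0 kcal/mol for the barrier in electronic energy above the reactant at its lowest located minimum at ωB97M-V/def2-TZVP//B3LYP-D3(BJ)/def2-SVP in the gas phase was 5.5 kcal/mol too low.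

Next, the new bond. It ends up with a C9-S8 distance of 1.87 Å at the product end of the path. The saddle point has a C9-S8 distance of 2.38 Å at the transition state. The forecast of 2.45 Å for C9-S8 was 0.07 Å too long, which counts as a hit.

Then the breaking bond. It begins with a C4-O6 distance of 1.44 Å at the reactant end of the path. The optimised saddle point has a C4-O6 distance of 2.07 Å at the transition state. The forecast of 2.05 Å for C4-O6 was 0.02 Å too short, which counts as a hit.

Now I need a measure for the bonds themselves. Bond orders are Wiberg bond orders in the IAO basis and charges are IAO charges, at B3LYP-D3(BJ)/def2-SVP. Around the ring, the saddle point shows C7-C4 with a bond order of 1.50 at the transition state, O6-S8 with a bond order of 1.17 and C9-C7 with a bond order of 2.30. The two drawn bonds stand with C9-S8 with a bond order of 0.34 and C4-O6 with a bond order of 0.35.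

I check the heteroatoms too. Sulfur holds a charge of 0.39 e on S8 at the reactant end of the path, then a charge of 0.73 e on S8 at the transition state. Oxygen holds a charge of -0.50 e on O6 at the reactant end of the path, then a charge of -0.69 e on O6 at the transition state.

One question remains: how far has each bond come? C9-S8 has covered 44% of the way to its product bond order, and C4-O6 has covered 63% of the way to its product bond order. The two forming and breaking bonds have made 53% of their change in bond order on average. As for the look of the saddle point, the blind forecast that the transition state would be central holds: this is a central transition state.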